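The question is how far the barrier of one ring-forming step depends on the calculation behind it, and what allowance a next step of its kind needs.

In `[H]/[N:8]=[C:7](C)\[C:3](C)=[C:1](\C)O>>C[C:7]12[NH:8][C:3]1(C)[C:1]2(C)O`, methyl groups sit on C1, C3 and C7, C1 also bears a hydroxyl group, and N8 bears one hydrogen. In this step a carbon-carbon bond forms, a carbon-nitrogen bond forms, a carbon-carbon double bond becomes a single bond and a carbon-nitrogen double bond becomes a single bond; the steps of its class, steps that start from one molecule, taken from a public data set and computed anew, all share this pattern of bonds between the same elements. For the class it counts which bonds change and which of them share an atom, nothing else in the molecule; no member has more than 9 non-hydrogen atoms.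

The reactant is an open chain running N8, C7, C3, C1: an imine unit of C7 and N8 joined by a single bond to an enol unit of C3 and C1. None of the three chain carbons bears a hydrogen. Two bonds form. C1-C7 forms, joining the enol carbon that bears the hydroxyl group to the imine carbon. C3-N8 forms, joining the other enol carbon to the nitrogen. C1-C3 drops to a single bond, and C7-N8 drops to a single bond. At the saddle point the reacting atoms form a ring of four atoms. The product is bicyclic, with two three-membered rings: a carbon ring of C1, C3 and C7 and an aziridine ring of C3, C7 and N8, with C3 and C7 in both. N8 now bears its hydrogen and two ring carbons, C1 bears its methyl and hydroxyl groups and two ring carbons, and C3 and C7 each bear a methyl group and three ring atoms.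

On geometries from B3LYP-D3(BJ)/def2-SVP throughout: electronic energies in the gas phase, with barriers from the minimum at the reactant end of the path. 87.7 kcal/mol at B3LYP-D3(BJ)/def2-SVP, 90.3 kcal/mol at ωB97M-V/def2-TZVP: this step's barrier moves by +2.6 kcal/mol between the two. That move has a median of -2.8 kcal/mol in its class (91 steps computed alike) and runs from -6.6 kcal/mol to +1.3 kcal/mol in eight of ten: this step lies over the upper end of that span. A median move of -2.8 kcal/mol is less than the scatter around it: the allowance counts for more than the median; for a next step computed alike expect the barrier at ωB97M-V/def2-TZVP within 4.1 kcal/mol of its barrier at B3LYP-D3(BJ)/def2-SVP plus the class's median: it held in eight of ten or more of these steps. Taken as it is, this step's barrier at B3LYP-D3(BJ)/def2-SVP misses the one at ωB97M-V/def2-TZVP by 2.6 kcal/mol; with the median added the sum reads 84.9 kcal/mol and misses by 5.4 kcal/mol: outside the allowance; here the barrier at B3LYP-D3(BJ)/def2-SVP taken as it is lies nearer than the sum. This step belongs to the 91 steps counted.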